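`FC(F)(F)c1cc[c:7](/[CH:3]=[CH:2]/[CH+][CH:8]=[CH2:4])cc1>>FC(F)(F)c1cc[c:7]([C@H:3]2[CH2:4][CH+:8]C=[CH:2]2)cc1`

`FC(F)(F)/[CH:3]=[CH:2]/[CH+][CH:8]=[CH2:4]>>FC(F)(F)[C@H:3]1[CH2:4][CH+:8]C=[CH:2]1`

The two reactions drawn here belong to one class: read from left to right, each is a 4 pi electrocyclic ring closure of a pentadienyl cation.

One group is the whole difference between the two structures, and it stands on C3. In the 4-(trifluoromethyl)phenyl member, C3 carries a benzene ring through the ring carbon C7, and a trifluoromethyl group sits on that ring para to C7. In the trifluoromethyl member, C3 carries the trifluoromethyl group directly.

Everything else in the two reactants is the same open chain of five carbons. C3 is double-bonded to C2, and this double bond is drawn trans. C2 is joined to a central carbon that bears the positive charge as drawn. That central carbon is joined to C8, and C8 is double-bonded to C4, the methylene end of the chain.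

In both reactions the two ends of the chain meet: the new bond C4-C3 forms. C4-C8 drops to a single bond, and C2-C3 drops to a single bond. No bond breaks. A double bond now stands between C2 and the former central carbon, and the positive charge is drawn on C8.

C3 is one of the two carbons of the new bond, so the changed group sits on an atom that gains a bond. Each product is a cyclopentenyl cation, a five-membered ring of carbon atoms with the changed group on its one ring carbon that carries a substituent.

A gap is called only where it is larger than 1.0 kcal/mol; the barriers are given in electronic energy, in the gas phase; both levels use one set of geometries, optimised at B3LYP-D3(BJ)/def2-SVP; for either member a barrier is the height above the reactant at its lowest located minimum.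

The 4-(trifluoromethyl)phenyl member's barrier stands at 16.1 kcal/mol and the trifluoromethyl member's at 11.2 kcal/mol at M06-2X/def2-TZVP; the gap is 4.9 kcal/mol, and the lower barrier is the trifluoromethyl member's.

The 4-(trifluoromethyl)phenyl member comes to a barrier of 14.1 kcal/mol at ωB97M-V/def2-TZVP, the trifluoromethyl member to one of 10.0 kcal/mol; the gap is 4.1 kcal/mol, and the lower barrier is the trifluoromethyl member's.

With the change of level the 4-(trifluoromethyl)phenyl member's barrier moves by -2.0 kcal/mol and the trifluoromethyl member's by -1.2 kcal/mol; the gap between the two, counted as the trifluoromethyl member's barrier less the 4-(trifluoromethyl)phenyl member's, changes from -4.9 kcal/mol to -4.1 kcal/mol, by 0.8 kcal/mol.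

For the 45 pairs counted in this class, which 32 reactions make up, the sizes of the moves have these medians: 0.9 kcal/mol for a barrier, 0.2 kcal/mol for a gap; for eight of ten gaps the move is 0.4 kcal/mol or less; where the gap is called at M06-2X/def2-TZVP, in 40 pairs, the order holds at ωB97M-V/def2-TZVP in 38, turns in none and is too close to call in 2; the count takes in this pair too.

If a further pair of this class is in question, the gap at M06-2X/def2-TZVP carries over to ωB97M-V/def2-TZVP as it is, within 0.4 kcal/mol in eight cases of ten; the barriers themselves move at least twice as far: 0.9 kcal/mol in the median against 0.2 kcal/mol; none of these numbers says how accurate either level is.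

With 0.8 kcal/mol, the move of this pair's gap lies beyond the allowance of 0.4 kcal/mol; the pair's order holds: the trifluoromethyl member has the lower barrier at M06-2X/def2-TZVP and at ωB97M-V/def2-TZVP.

How often such an estimate holds was counted on some computed cases of the class; for further cases it may hold less often.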